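How high is the barrier of the step `C/[N+:9]([O-:7])=[CH:5]/c1ccc(Cl)cc1.C/[CH:3]=[CH:1]\C=O>>C[N:9]1[O:7][C@H:1](C=O)[C@H:3](C)[C@H:5]1c1ccc(Cl)cc1`, and how does its value depend on the kind of energy and the starting point of the count? One partner has N9 carrying a methyl group and O7, with the positive formal charge on N9 and the negative one on O7. N9 is doubly bonded to C5, and C5 bears a para-chlorophenyl ring. The other partner has the double bond C3-C1, with a methyl group on C3 and a formyl group on C1. Two bonds form, C5-C3 and O7-C1, and C5-N9 and C3-C1 each drop to a single bond, so a ring of five atoms closes.

As drawn, from left to right, this step is a 1,3-dipolar cycloaddition of a nitrone to an alkene.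

The forecaster reasoned that partial loss of aryl conjugation at C5 and the cis alkene would both push the barrier up. The forecaster reasoned that two pi bonds becoming two sigma bonds in a new ring should release energy. The forecaster thought that lost conjugation at the aryl ring and at C1 would temper that release.

The setting, unless another is named: electronic energy, ωB97M-V/def2-TZVP//B3LYP-D3(BJ)/def2-SVP, the gas phase, with a barrier measured from the separated molecules.

The saddle point then stands at a barrier of 13.7 kcal/mol in electronic energy above the separated molecules at ωB97M-V/def2-TZVP//B3LYP-D3(BJ)/def2-SVP in the gas phase. On the height of this saddle point, the blind forecast of 14.5 kcal/mol for the barrier in electronic energy above the separated molecules at ωB97M-V/def2-TZVP//B3LYP-D3(BJ)/def2-SVP in the gas phase was 0.8 kcal/mol too high, which counts as a hit.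

With zero-point energy included, the calculation arrives at a barrier of 15.1 kcal/mol in electronic energy with zero-point energy above the separated molecules at ωB97M-V/def2-TZVP//B3LYP-D3(BJ)/def2-SVP in the gas phase. The next quantity is the heat taken up at constant pressure on reaching the saddle point. In those terms the step has a barrier of 14.6 kcal/mol in enthalpy above the separated molecules at ωB97M-V/def2-TZVP//B3LYP-D3(BJ)/def2-SVP in the gas phase. Free energy brings a barrier of 28.6 kcal/mol in free energy (harmonic, 1 atm) above the separated molecules at ωB97M-V/def2-TZVP//B3LYP-D3(BJ)/def2-SVP in the gas phase. The treatment of the low modes after Grimme gives a barrier of 29.2 kcal/mol in free energy (low modes after Grimme, 1 atm) above the separated molecules at ωB97M-V/def2-TZVP//B3LYP-D3(BJ)/def2-SVP in the gas phase. With the standard state changed, the harmonic treatment shows a barrier of 26.7 kcal/mol in free energy (harmonic, 1 M) above the separated molecules at ωB97M-V/def2-TZVP//B3LYP-D3(BJ)/def2-SVP in the gas phase. The Grimme treatment at that standard state shows a barrier of 27.3 kcal/mol in free energy (low modes after Grimme, 1 M) above the separated molecules at ωB97M-V/def2-TZVP//B3LYP-D3(BJ)/def2-SVP in the gas phase.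

The same saddle point can also be counted from a second starting point. From there the calculation finds a barrier of 23.1 kcal/mol in electronic energy above the complex of the two partners at ωB97M-V/def2-TZVP//B3LYP-D3(BJ)/def2-SVP in the gas phase. For free energy with the Grimme treatment, the same zero yields a barrier of 24.5 kcal/mol in free energy (low modes after Grimme, 1 M) above the complex of the two partners at ωB97M-V/def2-TZVP//B3LYP-D3(BJ)/def2-SVP in the gas phase. Counted from the complex of the two partners the barrier in electronic energy at B3LYP-D3(BJ)/def2-SVP in the gas phase is 12.0 kcal/mol higher than counted from the separated molecules. The depth of the complex is no sharp number here: in a double-zeta basis close partners borrow each other's basis functions, and that lowers both the complex and the transition state by a few kcal/mol against the separated molecules.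

The path ends with a -14.8 kcal/mol reaction energy in electronic energy between the minima at the two ends of the path at ωB97M-V/def2-TZVP//B3LYP-D3(BJ)/def2-SVP in the gas phase. The same path also shows a -4.0 kcal/mol reaction energy in electronic energy between the minima at the two ends of the path at B3LYP-D3(BJ)/def2-SVP in the gas phase. The two sides as separate molecules show a -29.4 kcal/mol reaction energy in electronic energy between the separate, relaxed molecules of the two sides at ωB97M-V/def2-TZVP//B3LYP-D3(BJ)/def2-SVP in the gas phase. The blind forecast of -26.0 kcal/mol for the reaction energy in electronic energy between the separate, relaxed molecules of the two sides at ωB97M-V/def2-TZVP//B3LYP-D3(BJ)/def2-SVP in the gas phase was 3.4 kcal/mol too high.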